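In `O=[N+]([O-])c1cccc([C:2](=[O:8])[SiH3:5])c1>>O=[N+]([O-])c1cccc([C:2][O:8][SiH3:5])c1`, you have to make Si5-O8 and break Si5-C2. As drawn, from left to right, this step is a 1,2-shift of silicon from carbon to oxygen in an acylsilane.

What do you have at the start? The reactant is `[O:8]=[C:2]([SiH3:5])c1cccc([N+](=O)[O-])c1`, a benzene ring with two substituents in a meta relation: a nitro group and an acyl carbon, C2. What does C2 carry? It has three partners: a ring carbon, O8 through a double bond, and Si5. Si5 bears three hydrogens, and its one bond to a heavier atom is the bond to C2. O8 has C2 as its sole partner.

Now read the right-hand side, `O=[N+]([O-])c1cccc([C:2][O:8][SiH3:5])c1`. Where has the silicon gone? Si5 passes from C2 to O8, and O8 now bridges C2 and Si5. C2-O8 drops to a single bond. What does that leave at C2? You see a carbene carbon, drawn with two bonds, one to the ring carbon and one to O8, with no hydrogen and no formal charge.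

No structure was relaxed in a solvent model: each such model acts on the gas-phase geometries as they are; the zero of every barrier is the reactant at its lowest located minimum; one level serves throughout, B3LYP-D3(BJ)/def2-SVP, and the energies are electronic. This step's barrier is 36.3 kcal/mol in the gas phase and 36.8 kcal/mol in a conductor-like polarizable continuum model of acetonitrile: a change of +0.5 kcal/mol. Among the steps counted for the class, 105 in all, the shift of the barrier has +1.0 kcal/mol as its median and +0.2 kcal/mol to +1.7 kcal/mol as the span of eight in ten; this step, itself counted, lies within that span. As for a further step of this class, the barrier in the gas phase plus 1.0 kcal/mol serves as the estimate of the one in the conductor-like model of acetonitrile, plus or minus 0.8 kcal/mol (so far does the span reach from its median); the margin speaks of the shift alone and leaves open whether the continuum model is right; at 0.8 kcal/mol the margin is over half of the median's 1.0 kcal/mol: the rule says which way the barrier shifts rather than how far. For the step at hand, 36.3 kcal/mol plus 1.0 kcal/mol gives 37.3 kcal/mol; the barrier computed in the conductor-like model of acetonitrile is 36.8 kcal/mol; the gap, 0.5 kcal/mol, lies inside the margin; the barrier in the gas phase, left as it is, lies just as far from the value computed in the conductor-like model of acetonitrile, 0.5 kcal/mol.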